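In `O=[C:1]=[NH:8].C=[C:5]=[CH:9][CH3:2]>>C=[C:5]([C:1](=O)[NH2:8])[CH:9]=[CH2:2]` the bonds to be made are C1-C5 and N8-H2, and the bond to be broken is C2-H2.

The steps of its class are taken from two public data sets and computed anew: those in which the same pattern of bonds between the same elements forms, breaks and changes in order.

What are the two molecules? The first is isocyanic acid, `[NH:8]=[C:1]=O`, a chain of three heavy atoms: oxygen is double-bonded to C1, and C1 is double-bonded to N8, which bears one hydrogen. The second is `C=[C:5]=[CH:9][CH3:2]`, an allene with a methyl group at one end. Its central carbon is C5, with one double bond to a terminal methylene carbon and another to C9. C9 bears one hydrogen and the methyl carbon C2, and C2 bears H2 and two further hydrogens.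

Which atoms are joined? The central allene carbon C5 bonds to C1, the carbon between oxygen and nitrogen. H2 passes from C2 to the nitrogen N8.

What becomes of the bonds among the heavy atoms? C5-C9 drops to a single bond. C9-C2 rises to a double bond. C1-N8 drops to a single bond. The carbon-oxygen double bond at C1 and the double bond from C5 to its methylene carbon are drawn alike on both sides.

What shape do the reacting atoms take at the saddle point? There they form a ring of six atoms: C1, C5, C9, C2, H2 and N8.

What is new in the product? C1 and N8 now belong to an amide group, with two hydrogens on N8, and that group is attached to C5. C5 also bears a vinyl group, which ends in C2.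

Gas phase, electronic energies, barriers from the separated molecules; the geometries come from B3LYP-D3(BJ)/def2-SVP. The barrier of this step: 38.0 kcal/mol at B3LYP/def2-SVP; 32.8 kcal/mol at B3LYP-D3(BJ)/def2-SVP; the move, -5.2 kcal/mol. Of its class 52 steps are computed alike: for them that move has a median of -6.9 kcal/mol, and eight of ten lie between -8.7 kcal/mol and -5.7 kcal/mol: this step lies over the upper end of that span. A next step of this class computed alike: its barrier at B3LYP/def2-SVP plus the class's median, give or take 1.8 kcal/mol, is what to expect at B3LYP-D3(BJ)/def2-SVP: it held in eight of ten or more of these steps. For this step too the sum came within the allowance: 31.1 kcal/mol, 1.7 kcal/mol from its barrier at B3LYP-D3(BJ)/def2-SVP; that allowance is the span's longer side: a step can lie beyond the nearer end of the span and within the allowance; taken as it is, the barrier at B3LYP/def2-SVP misses that at B3LYP-D3(BJ)/def2-SVP by 5.2 kcal/mol; this step is itself among the 52 steps counted.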